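The bond to make in `C1CCC(C[CH:9]=[O+:7][BH3-:3])C1>>C1CCC(C[CH2:9][O:7][BH2:3])C1` is H3-C9, and the bond to break is B3-H3. The step drawn here, read from left to right, is a hydride shift from boron to carbon in the Lewis adduct of a borane and a carbonyl compound. The left side is the adduct of borane with cyclopentylacetaldehyde, a single molecule whose carbon ring has five members. A methylene group joins that ring to C9, and C9 also carries one hydrogen and a double bond to O7. O7 bears a formal positive charge and is bonded to B3, which bears a formal negative charge and three hydrogens, H3 among them. The right side is a neutral alkoxyborane in which a cyclopentylethyl group is bonded through oxygen to boron. H3 passes from B3 to C9, and the new H3-C9 bond makes C9 a methylene carbon with two hydrogens. C9-O7 drops to a single bond. B3 now carries two hydrogens, and neither B3 nor O7 bears a formal charge. The energies are electronic, in the gas phase; each reaction energy is taken between the reactant and the product, each at its lowest located minimum; one set of geometries, optimised at B3LYP-D3(BJ)/def2-SVP, serves both levels. This step's reaction energy reads -37.4 kcal/mol at B3LYP-D3(BJ)/def2-SVP and -36.0 kcal/mol at B3LYP-D3(BJ)/def2-TZVP; that is a shift of +1.4 kcal/mol. Over 253 counted steps of this class, the shift has a median of +1.1 kcal/mol, eight of ten from +0.3 kcal/mol to +1.5 kcal/mol; among those counted, this step lies inside that span. On a further step of the class, its reaction energy at B3LYP-D3(BJ)/def2-SVP plus 1.1 kcal/mol stands for the one at B3LYP-D3(BJ)/def2-TZVP, usually to within 0.8 kcal/mol (how far that span reaches from its median); what the margin covers is the shift's spread among the counted steps, not the error of either level. For this step the rule yields -37.4 kcal/mol plus 1.1 kcal/mol, that is -36.3 kcal/mol, against -36.0 kcal/mol at B3LYP-D3(BJ)/def2-TZVP, a gap of 0.3 kcal/mol, inside the margin.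

How often such an estimate holds was counted on some computed cases of the class; for further cases it may hold less often.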